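The forecaster thought at once of a group transfer around a ring of the reacting atoms. The structures are these: the amide `C[C:3](N)=[O:9]` and the imine `C/[C:2](=[N:7]/[H])[CH2:1]C` stand on one side, the amino alcohol `C[C:3](N)([OH:9])[CH2:1]C` and the nitrile `C[C:2]#[N:7]` on the other. Read off the drawings, C1-C3 forms and H7-O9 forms, while C1-C2 breaks and N7-H7 breaks. C1 is a methylene carbon that bears a methyl group, so what changes partners is an ethyl group.

What would have to be known for a barrier? The forecaster reasoned that cutting an unactivated carbon-carbon single bond should be very costly. It reasoned that C1 would have to take on extra coordination or carbanion character in the transition state. The forecaster judged C3 to be a weak electrophile, because the amino group next to it was thought to stabilise the carbonyl group. From a heavy alkyl migration one would expect a very large climb, and that is what the forecaster guessed.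

What of the geometry? The forecaster argued that the proton should be the easier particle to move, and it reasoned that O9 and an acidic nitrogen would pull H7 over, mistaking the role of N7, which gives H7 up and is only weakly acidic in the imine. H7 was expected to sit largely on O9 in the transition state. For the alkyl carbon the forecaster pictured C1 between C2 and C3, and it expected a C1-C3 distance beyond a normal single bond. The forecaster concluded that a largely finished hydrogen transfer would make the transition state late.

Bond orders (Wiberg, IAO basis) and IAO charges are ours, at B3LYP-D3(BJ)/def2-SVP on the geometries of the RGD1 data set. The saddle point and the energies are that set's own: electronic energies at B3LYP-D3/TZVP in the gas phase, each side as the set optimised it, each molecule on its own. The set assigned the saddle point to this reaction with a trained classifier, and it reports no path followed from it at a DFT level.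

Where does the saddle point place the atoms? The reacting atoms form a ring of six there. On the carbon side the optimised structure has C1-C3 measuring 2.51 Å at the transition state, with C1-C2 measuring 2.41 Å. On that forming carbon-carbon contact, the forecast of 2.10 Å for C1-C3 came out 0.41 Å too short. The hydrogen is the next thing to locate: the geometry shows H7-O9 measuring 1.07 Å and N7-H7 measuring 1.43 Å. The forecast of 1.05 Å for H7-O9 came out 0.02 Å too short, which counts as a hit.

Distances alone do not say how much bonding there is, and the bond orders are the quantity to ask for. Between the two forming bonds, the bond order of H7-O9 at the transition state, 0.56, is larger than that of C1-C3, 0.28. Between the two breaking ones, the bond order of C1-C2 at the transition state, 0.29, and that of N7-H7, 0.30, are about the same. The two bonds that only change order show a C2-N7 bond order of 2.53 at the transition state and a C3-O9 bond order of 1.28.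

How far has each bond come, as a share of its own change? For the forming pair, C1-C3 stands at 29% of its change in bond order, and H7-O9 stands at 65% of its change in bond order. For the breaking pair, C1-C2 stands at 70% of its change in bond order, and N7-H7 stands at 67% of its change in bond order. Over the whole set, the four forming and breaking bonds have made 58% of their change in bond order on average. Regarding the look of the transition state, the blind forecast that the transition state would be late does not hold: the saddle point is central.

How do the two sides compare in energy? The data set has a reaction energy that comes to 11.4 kcal/mol. For the back reaction it has a reverse barrier of 63.9 kcal/mol above the separate products. How high is the forward climb? The calculation finds a 75.2 kcal/mol barrier above the separate reactants. On this height, the blind forecast of 85.0 kcal/mol for the barrier came out 9.8 kcal/mol too high.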